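Here is the drawing the forecaster had, and for now it is all you have too: `CC(C)[CH2:1][S:2][S@@:3](C(C)C)=[O:8]>>CC(C)[CH:1]=[S:2].CC(C)[S:3][OH:8]`. The forecaster thought that the sulfinyl oxygen O8 would reach back over the sulfur-sulfur bond and pluck H1 from C1. Now read the structure for yourself. C1 is the methylene carbon of the isobutyl chain, and it carries H1. C1 is bonded to S2, S2 is bonded to S3, and S3 bears the isopropyl group and O8. Three bonds change as drawn: H1-O8 forms, H1-C1 breaks and S2-S3 breaks. The reacting atoms C1, H1, O8, S3 and S2 close a ring of five atoms. As drawn, from left to right, this step is a syn elimination of a thiosulfinate over five centres, giving a thiocarbonyl compound and a sulfenic acid.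

How high should such a step stand? The forecaster reasoned that the alkyl chain would offer no real help to the new carbon-sulfur double bond. It reasoned that the thiocarbonyl product would be a poor partner in energy. The step should therefore be uphill, and its barrier should rise with it. The forecaster argued that the long and weak S2-S3 bond would make the path accessible at all. The forecaster judged that O8 would serve as a decent internal base.

Where should H1 sit? The forecaster reasoned that H1 would lie roughly midway and slightly nearer to O8. It argued that the forming oxygen-hydrogen bond would be shorter and stronger than the breaking carbon-hydrogen bond. The forecaster concluded that an uphill step would have no early transition state. It concluded that an even share of H1 would make the transition state central.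

Now turn from the drawing to the calculation. The setting, unless another is named: free energy (low modes after Grimme, 1 atm), ωB97M-V/def2-TZVP//B3LYP-D3(BJ)/def2-SVP, the gas phase, with a barrier measured from the reactant at its lowest located minimum. How high is the climb from the reactant? With the saddle point and the minima on both sides kept as optimised at B3LYP-D3(BJ)/def2-SVP, the barrier in free energy (low modes after Grimme, 1 atm) above the reactant at its lowest located minimum in the gas phase comes to 14.8 kcal/mol at B3LYP-D3(BJ)/def2-SVP, 17.7 kcal/mol at M06-2X/6-311+G(d,p), 22.4 kcal/mol at M06-2X/def2-TZVP, 17.3 kcal/mol at ωB97X-D/def2-SVP and 24.0 kcal/mol at ωB97M-V/def2-TZVP. The blind forecast of 33.0 kcal/mol for the barrier in free energy (low modes after Grimme, 1 atm) above the reactant at its lowest located minimum at ωB97M-V/def2-TZVP//B3LYP-D3(BJ)/def2-SVP in the gas phase was 9.0 kcal/mol too high. You can also compare the two ends of the step, where the calculation has a reaction energy of 5.5 kcal/mol in free energy (low modes after Grimme, 1 atm) between the separate, relaxed molecules of the two sides at ωB97M-V/def2-TZVP//B3LYP-D3(BJ)/def2-SVP in the gas phase. What does a continuum medium around the molecule do to the barrier? Going from the gas phase to the SMD (solvation model based on density) continuum model of acetonitrile at B3LYP-D3(BJ)/def2-SVP, in electronic energy, moves the barrier, counted from the reactant at its lowest located minimum, by 0.3 kcal/mol: the two values count as about the same. Going from the gas phase to the SMD (solvation model based on density) continuum model of toluene at B3LYP-D3(BJ)/def2-SVP, in electronic energy, moves the barrier, counted from the reactant at its lowest located minimum, by 0.1 kcal/mol: the two values count as about the same.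

Leave the energies and go to the geometry, beginning with the bond that H1 leaves. The optimised reactant has H1-C1 at 1.11 Å at the reactant end of the path, and the saddle point has H1-C1 at 1.39 Å at the transition state. The forecast of 1.38 Å for H1-C1 was 0.01 Å too short, which counts as a hit. On the oxygen side of H1 you find H1-O8 at 1.21 Å, and then H1-O8 at 0.98 Å at the product end of the path. The blind forecast of 1.25 Å for H1-O8 at the transition state was 0.04 Å too long, which counts as a hit. What of the bond between the two sulfur atoms? Here the calculation has S2-S3 at 2.24 Å at the reactant end of the path and S2-S3 at 2.60 Å at the transition state. The ring of five atoms carries an angle H1-C1-S2-S3 of 2° at the transition state.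

Next come bond orders and charges. By bond order is meant the Wiberg bond order in the IAO basis, by charge the IAO charge, at B3LYP-D3(BJ)/def2-SVP. At the saddle point you can read an H1-C1 bond order of 0.41 at the transition state beside an H1-O8 bond order of 0.47. The bond order of H1-C1 at the transition state, 0.41, and that of S2-S3, 0.41, are about the same. Around the ring stand a C1-S2 bond order of 1.38 at the transition state and an S3-O8 bond order of 1.09. Now the charges on the sulfinyl group, each atom set beside itself. Put O8 with a charge of -0.80 e at the reactant end of the path next to O8 with a charge of -0.65 e at the transition state. Put S3 with a charge of 0.92 e at the reactant end of the path next to S3 with a charge of 0.64 e at the transition state.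

How does the path run? The path has a single stage, and along the path H1-C1 and H1-O8 change together. How far have the bonds come at the saddle point? H1-O8 stands at 55% of its change in bond order at the transition state, and H1-C1 stands at 57% of its change in bond order. S2-S3 stands at 50% of its change in bond order. At the transition state, H1-C1 and H1-O8 are about equally far along. On average the three forming and breaking bonds stand at 54% of their change in bond order at the transition state. And the look of the saddle point as a whole? The blind forecast that the transition state would be central holds: the saddle point is central.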